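`C[C:6](C#N)=[CH2:5].C[C:10](=[O:8])[O:1][OH:4]>>C[C@@:6]1(C#N)[CH2:5][O:4]1.C[C:10]([OH:8])=[O:1]`

`C[C:6](C#N)=[CH2:5].FC(F)(F)[C:10](=[O:8])[O:1][OH:4]>>C[C@@:6]1(C#N)[CH2:5][O:4]1.FC(F)(F)[C:10]([OH:8])=[O:1]`

Each of the two reactions drawn here, read from left to right, is an epoxidation of an alkene by a peracid (the Prilezhaev reaction).

Same in both members: the alkene is methacrylonitrile, with C5 a methylene end and C6 carrying a methyl group and a cyano group. The oxidant is a peracid, where a chain runs from C10 through O1 and O4 to H4, and O8 is the carbonyl oxygen on C10. The bond changes are shared as well. O4 moves over to the alkene: C5-O4 and C6-O4 form, and O4-O1 breaks. O4-H4 breaks and H4-O8 forms, so H4 ends up on O8. C5-C6 drops to a single bond, C10-O8 drops to a single bond, and O1-C10 rises to a double bond.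

The one change is the group on C10: a methyl group in the methyl member, which makes the oxidant peracetic acid, and a trifluoromethyl group in the trifluoromethyl member, which makes it trifluoroperacetic acid. C10 itself neither makes nor breaks a bond on the drawn list, and it is next to O1 and O8, which do.

The epoxide is a three-membered ring of two carbons and one oxygen, the same molecule in both members. Its ring atoms are C5, C6 and O4, and C6 keeps its methyl and cyano groups. The other product is acetic acid for the methyl member and trifluoroacetic acid for the trifluoromethyl member.

A barrier means, for both members, the height above the separated molecules; a gap is called only where it is larger than 1.0 kcal/mol; each structure is the one optimised at B3LYP-D3(BJ)/def2-SVP, whatever the level of its energy; the kind of energy and the medium stay the same throughout: electronic energy, in the gas phase.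

At B3LYP-D3(BJ)/def2-SVP, the methyl member has a barrier of 16.0 kcal/mol and the trifluoromethyl member one of 11.4 kcal/mol; the trifluoromethyl member's is the lower by 4.6 kcal/mol.

The methyl member comes to a barrier of 29.6 kcal/mol at ωB97M-V/def2-TZVP, the trifluoromethyl member to one of 23.7 kcal/mol: the trifluoromethyl member has the lower barrier, by 5.9 kcal/mol.

Set against B3LYP-D3(BJ)/def2-SVP, ωB97M-V/def2-TZVP moves the methyl member's barrier by +13.6 kcal/mol and the trifluoromethyl member's by +12.3 kcal/mol; taken as the trifluoromethyl member's barrier less the methyl member's, the gap is -4.6 kcal/mol at B3LYP-D3(BJ)/def2-SVP and -5.9 kcal/mol at ωB97M-V/def2-TZVP, a move of 1.3 kcal/mol.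

For the 474 pairs counted in this class, which 397 reactions make up, the median size of a barrier's move is 11.5 kcal/mol, that of a gap's move 0.7 kcal/mol; 1.3 kcal/mol or less is the move of eight gaps in ten; of the 354 pairs whose gap is called at B3LYP-D3(BJ)/def2-SVP, the order at ωB97M-V/def2-TZVP is the same in 334, the reverse in 2 and too close to call in 18; this pair is one of those counted.

For a further pair of this class, take the gap at B3LYP-D3(BJ)/def2-SVP as the estimate of the gap at ωB97M-V/def2-TZVP, usually to within 1.3 kcal/mol; a single barrier is another matter: its median move, 11.5 kcal/mol, is at least twice the gap's, 0.7 kcal/mol; these numbers leave aside how near either level comes to the truth.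

With 1.3 kcal/mol, the move of this pair's gap lies within the allowance of 1.3 kcal/mol; the pair's order holds: the trifluoromethyl member has the lower barrier at B3LYP-D3(BJ)/def2-SVP and at ωB97M-V/def2-TZVP.

How often such an estimate holds was counted on some computed cases of the class; for further cases it may hold less often.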